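`CS[C:10]1=[C:7](C)[C@@H:11]2[O:3][C:8](=O)[C@@:4]1(F)[CH:5]=[CH:1]2>>O=[C:8]=[O:3].CS[c:10]1[c:4](F)[cH:5][cH:1][cH:11][c:7]1C`

`CS[C:10]1=[C:7](C)[C@H:11]2[O:3][C:8](=O)[C@:4]1(Cl)[CH:5]=[CH:1]2>>O=[C:8]=[O:3].CS[c:10]1[c:4](Cl)[cH:5][cH:1][cH:11][c:7]1C`

Each of the two reactions drawn here, read from left to right, is a retro-Diels-Alder loss of carbon dioxide from the bicyclic adduct of a 2-pyrone and an alkyne.

Same in the fluoro member and the chloro member: a bicyclic reactant with bridgeheads C4 and C11, joined by three bridges of two atoms each. One bridge is the C5-C1 double bond, with a hydrogen on each carbon. The second is the C10-C7 double bond, with a methylthio group on C10 and a methyl group on C7. The third is the ester bridge, C8 and O3, with a carbonyl oxygen on C8. C11 carries a hydrogen. In both reactions two bonds break, C4-C8 and C11-O3, and no bond forms as drawn. O3-C8 rises to a double bond, and C8 with its two oxygens makes up carbon dioxide. The one group that differs stands on C4: fluorine in the fluoro member, chlorine in the chloro member. It sits directly on a reacting atom, a bridgehead at one end of the breaking C4-C8 bond. The remaining skeleton carbons, C4, C5, C1, C11, C7 and C10, make up the benzene ring of the other product. There the methylthio group on C10 has the methyl group on C7 on one side and the halogen on C4 on the other.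

Both members' barriers are counted from the reactant at its lowest located minimum; two barriers that lie 1.0 kcal/mol or less apart count as too close to call; the numbers compared are barriers at B3LYP-D3(BJ)/def2-SVP in the gas phase; both kinds of energy rest on the geometries computed at B3LYP-D3(BJ)/def2-SVP, and the harmonic frequencies are computed there too; 298.15 K and 1 atm, ideal gas, are the conditions of the free energies.

In electronic energy one finds a barrier of 14.0 kcal/mol for the fluoro member and of 15.3 kcal/mol for the chloro member; the gap is 1.3 kcal/mol, and the lower barrier is the fluoro member's.

The barriers in free energy are 11.8 kcal/mol for the fluoro member and 13.3 kcal/mol for the chloro member: the two lie 1.5 kcal/mol apart, and the fluoro member has the lower barrier.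

The fluoro member's barrier moves by -2.2 kcal/mol from electronic energy to free energy, the chloro member's by -2.0 kcal/mol; with its sign, as the chloro member's barrier less the fluoro member's, the gap reads +1.3 kcal/mol and then +1.5 kcal/mol: a move of 0.2 kcal/mol.

With 329 pairs of 247 reactions of this class counted, a gap moves by 0.2 kcal/mol in the median where a barrier moves by 1.9 kcal/mol (sizes alone), and by 0.4 kcal/mol or less in eight pairs of ten; of the 129 pairs with a called gap in electronic energy the order is the same in free energy for 103, the other way round for none and too close to call for 26; the class's count takes in this pair too.

With a further pair of the class in view, the gap in free energy is estimated as the gap in electronic energy, plus or minus 0.4 kcal/mol in eight cases of ten; a single barrier is another matter: its median move, 1.9 kcal/mol, is at least twice the gap's, 0.2 kcal/mol; none of these numbers says how accurate the harmonic treatment is.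

The gap of this pair moves by 0.2 kcal/mol, which lies within the 0.4 kcal/mol that covers eight cases of ten; the order of the two holds, with the fluoro member the lower in electronic energy as in free energy.

How often such an estimate holds was counted on some computed cases of the class; for further cases it may hold less often.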